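`Fc1cccc([N+:3]([CH-:4][CH:7]=[CH2:5])=[CH2:9])c1`

A: Start with the left side as drawn. N3 carries an aryl ring with its fluorine in the meta position, and N3 bears the formal positive charge. C9 is a methylene end, double-bonded to N3. C4 is the other carbon on N3; it has one hydrogen and bears the formal negative charge. C4 is bonded to C7, and C7 is double-bonded to the methylene end C5.

B: So the chain runs C9, N3, C4, C7, C5, with a methylene carbon at each end. Write the change out.

A: As drawn, it is `Fc1cccc([N+:3]([CH-:4][CH:7]=[CH2:5])=[CH2:9])c1>>Fc1cccc([N:3]2[CH:4]=[CH:7][CH2:5][CH2:9]2)c1`.

A: As drawn, from left to right, this step is a 1,5-electrocyclisation of a C-vinyl azomethine ylide.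

B: What does the drawing change?

A: One bond forms: C9-C5. C4-C7 rises to a double bond. N3-C9 drops to a single bond. C7-C5 drops to a single bond.

B: And the right side as a whole?

A: It has a five-membered ring with one nitrogen in it. The aryl ring is still on N3, which now has three single bonds and no formal charge. C4 and C7 each carry one hydrogen; C5 and C9 carry two each.

B: On what footing do the numbers stand?

A: Energies are given in electronic energy at B3LYP-D3(BJ)/def2-SVP in the gas phase, unless something else is named, and a barrier is counted from the minimum at the reactant end of the path. In the same way, the charges are IAO charges and the bond orders are of Wiberg's kind, in the IAO basis. Along the path the bonds change in one stage.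

B: Then take the pair that has to meet, C9 and C5.

A: For C9-C5, at 2% of the stretch of the path in which the bonds change the electronic energy at B3LYP-D3(BJ)/def2-SVP in the gas phase is 4.6 kcal/mol above the minimum at the reactant end of the path, with C9-C5 at 2.83 Å (bond order 0.23).

B: Where does the transition state lie?

A: The transition state lies at 34% of the stretch of the path in which the bonds change.

B: How high does it stand?

A: The climb comes out as an 8.5 kcal/mol barrier in electronic energy above the minimum at the reactant end of the path at B3LYP-D3(BJ)/def2-SVP in the gas phase. Beside it stands a 7.9 kcal/mol barrier in electronic energy above the minimum at the reactant end of the path at ωB97M-V/def2-TZVP//B3LYP-D3(BJ)/def2-SVP in the gas phase.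

B: How far has the bond change come at that point?

A: Judged by how far the bond change has come at the transition state, 31% (under 40% early, over 60% late), the transition state is early; the per cent of the stretch says where it lies on the way, which is another measure.

B: At which point of the stretch is C9-C5 half changed?

A: C9-C5 is half changed at 48% of the stretch of the path in which the bonds change.

B: Stay with C9-C5 for one more point.

A: For that bond, at 78% of the stretch of the path in which the bonds change the electronic energy at B3LYP-D3(BJ)/def2-SVP in the gas phase is 10.6 kcal/mol below the minimum at the reactant end of the path, with C9-C5 at 2.00 Å (bond order 0.87). At 78% of that stretch the path is not yet at its end: the energy there lies 33.5 kcal/mol above the minimum at the product end of the path. The step has a -44.1 kcal/mol reaction energy in electronic energy between the minima at the two ends of the path at B3LYP-D3(BJ)/def2-SVP in the gas phase.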